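`[CH2:4]=[NH+:6][CH2-:2].C[C:5](C)=[CH:9]C1CC1`

What does going from a ring of three carbons to a ring of four on C9 do to the barrier of this cycloaddition, and what does it do to the transition state?

The cyclopropyl member as drawn: `[CH2:4]=[NH+:6][CH2-:2].C[C:5](C)=[CH:9]C1CC1>>C[C:5]1(C)[CH2:4][NH:6][CH2:2][C@@H:9]1C1CC1`. The cyclobutyl member as drawn: `[CH2:4]=[NH+:6][CH2-:2].C[C:5](C)=[CH:9]C1CCC1>>C[C:5]1(C)[CH2:4][NH:6][CH2:2][C@@H:9]1C1CCC1`. The dipole `[CH2:4]=[NH+:6][CH2-:2]` is the same in both. The alkene is the one thing that differs, `CC(C)=CC1CC1` in one and `CC(C)=CC1CCC1` in the other.

Reading the drawing: C4 and C2 are the carbon ends of the dipole, with N6 between them, a formal plus on N6 and a formal minus on C2. C5 and C9 are the alkene carbons. C4-C5 and C2-C9 form and close a five-membered ring through C4, C5, C9, C2 and N6, and the product carries no formal charges. C5-C9 drops to a single bond, and C4-N6 drops to a single bond as well. C5 carries two methyl groups. C9 carries the varied group, and that group stays attached to C9 in the product with its own ring untouched. That puts the change directly on an atom that gains a bond.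

Open points. What happens to the barrier? Does anything shift at C2-C9, the new bond on the changed carbon? Does anything shift at C4-C5, the new bond on the carbon with the two methyl groups? And where does the step end up?

Barrier now. Energies are given in electronic energy at ωB97M-V/def2-TZVP//B3LYP-D3(BJ)/def2-SVP in the gas phase and a barrier is counted from the separated molecules, unless something else is named. The calculation gives a barrier of 3.7 kcal/mol in electronic energy above the separated molecules at ωB97M-V/def2-TZVP//B3LYP-D3(BJ)/def2-SVP in the gas phase for the cyclopropyl member. Beside that stands a barrier of 2.7 kcal/mol in electronic energy above the separated molecules at ωB97M-V/def2-TZVP//B3LYP-D3(BJ)/def2-SVP in the gas phase for the cyclobutyl member. Set against each other, the barrier in electronic energy above the separated molecules at ωB97M-V/def2-TZVP//B3LYP-D3(BJ)/def2-SVP in the gas phase of the cyclopropyl member lies 1.1 kcal/mol above that of the cyclobutyl member.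

Now the transition states. Cyclopropyl member: reacting atoms in a ring of five atoms, exo. Cyclobutyl member: reacting atoms in a ring of five atoms, exo.

Next, how far each bond has come, and for that, the bond orders are of Wiberg's kind, in the IAO basis, at B3LYP-D3(BJ)/def2-SVP. Start with C2-C9, on the changed carbon, then take C4-C5 beside it. Checking the cyclopropyl side, at the transition state of the cyclopropyl member, C4-C5 and C2-C9 are about equally far along. Checking the cyclobutyl side, at the transition state of the cyclobutyl member, C4-C5 and C2-C9 are about equally far along. Across the pair, the two members are about the same in the mean share of their change in bond order that the two forming bonds have made, the share of its change in bond order that C4-C5 has made, the share of its change in bond order that C2-C9 has made and the synchronicity, all at the transition state.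

Where on the path do these saddle points sit? The transition state is early in both members.

And where does the step end? The reaction energy in electronic energy between the separate, relaxed molecules of the two sides at ωB97M-V/def2-TZVP//B3LYP-D3(BJ)/def2-SVP in the gas phase for the cyclobutyl member, -71.5 kcal/mol, and that for the cyclopropyl member, -71.0 kcal/mol, are about the same.

Going back to the barriers once more, the barrier in electronic energy above the separated molecules at B3LYP-D3(BJ)/def2-SVP in the gas phase for the cyclobutyl member, 0.4 kcal/mol, is lower than that for the cyclopropyl member, 1.5 kcal/mol.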